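Notes to self on the fragmentation `C=N[CH:5]([OH:3])[C:1](=C)[CH:4]=[O:8]>>C=[C:1]=[CH:4][OH:8].C=N[CH:5]=[O:3]`. The forecaster could see the drawn structures, the list of changing bonds, the level and the medium. It could see no energy, no length and no bond order from the calculation.

What the drawing alone says. The reactant `C=N[CH:5]([OH:3])[C:1](=C)[CH:4]=[O:8]` carries a hydroxyl group on C5 and an aldehyde group on C1. H3 sits on O3 at the start and on O8 at the end. So O3-H3 breaks, O8-H3 forms, and C1-C5 breaks, which splits the molecule into `C=[C:1]=[CH:4][OH:8]` and `C=N[CH:5]=[O:3]`. C5-O3 rises to a double bond in the second fragment. C4-C1 rises to a double bond in the other fragment, and C4-O8 drops to a single bond there. The reacting atoms H3, O3, C5, C1, C4 and O8 close a ring of six atoms at the transition state.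

Now the forecast. The forecaster reasoned that the imine nitrogen next to C5 should help the developing carbonyl group. It thought that the aldehyde oxygen would take up the hydrogen willingly as the end of the loop. Against that, the forecaster argued that a bond to a vinylic carbon should be stronger than one to a saturated carbon. It also expected the hydroxyl-bearing cumulene to be an uncomfortable product to make. The forecaster concluded that these two features would push the barrier up. For the geometry, it expected the hydrogen to lie roughly midway between the two oxygens, and it expected the carbon-carbon bond to be clearly stretched with the cumulene still unfinished. The forecaster inferred that the transition state should be central, since it judged that neither change would be close to complete.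

Then the calculation. For the saddle point it gives 1.12 Å for O8-H3 and 1.29 Å for O3-H3 and 2.09 Å for C1-C5 at the transition state. The starting values are O3-H3 at 0.97 Å at the reactant end of the path and C1-C5 at 1.52 Å. A convention before going on: charges are IAO charges and bond orders are Wiberg bond orders in the IAO basis, at B3LYP-D3(BJ)/def2-SVP. On the hydrogen transfer, O8-H3 and O3-H3 are about equally far along at the transition state. Over the whole set, on average the three forming and breaking bonds stand at 64% of their change in bond order at the transition state. The calculation also finds a single imaginary frequency of 868i cm-1, and O3-H3 makes up 56% of the stretching of the three forming and breaking bonds in the imaginary mode. As for the course of the path, the path runs in one stage.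

Energies next, with their convention: what follows is electronic energy at ωB97M-V/def2-TZVP on geometries from B3LYP-D3(BJ)/def2-SVP in the gas phase wherever nothing else is named, with each barrier counted from the minimum at the reactant end of the path. The calculation gives a barrier of 52.4 kcal/mol in electronic energy above the minimum at the reactant end of the path at ωB97M-V/def2-TZVP//B3LYP-D3(BJ)/def2-SVP in the gas phase. For the two fragments it gives a reaction energy of 26.8 kcal/mol in electronic energy between the minima at the two ends of the path at ωB97M-V/def2-TZVP//B3LYP-D3(BJ)/def2-SVP in the gas phase.

Verdicts, item by item. On the height: the blind forecast of 44.0 kcal/mol for the barrier in electronic energy above the minimum at the reactant end of the path at ωB97M-V/def2-TZVP//B3LYP-D3(BJ)/def2-SVP in the gas phase came out 8.4 kcal/mol too low. On the breaking bond to hydrogen: the blind forecast of 1.25 Å for O3-H3 at the transition state came out 0.04 Å too short, which counts as a hit. On the carbon-carbon distance: the forecast of 2.15 Å for C1-C5 came out 0.06 Å too long, which counts as a hit. On where the saddle point lies: the blind forecast that the transition state would be central does not hold: the saddle point is late.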